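Look at what sits around the reacting atoms in `CC(=O)Nc1c[cH:11][cH:2][cH:8][c:1]1[O:6][CH2:3][CH:4]=[CH2:9]>>CC(=O)NC1=C[CH:11]=[CH:2][C@@H:8]([CH2:9][CH:4]=[CH2:3])[C:1]1=[O:6]`. On the left, ring carbon C1 carries O6, and O6 carries the allyl chain, with C3 on the oxygen, then C4, then the end carbon C9. One ring neighbour of C1 bears an amide nitrogen. The other ring neighbour is C8, which bears only a hydrogen. On the right, C1 is a carbonyl carbon, and C8 holds the allyl chain through C9, with C3 now the end of a new double bond. So C8-C9 forms and O6-C3 breaks. C1-O6 rises to a double bond, C3-C4 rises to a double bond, and C4-C9 drops to a single bond.

The step drawn here, read from left to right, is a Claisen-type [3,3]-sigmatropic rearrangement of an allyl vinyl or allyl aryl ether, sulfide or amine.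

From these structures one would expect the loss of the benzene ring to be the main cost of the step. The forecaster mistakenly reasoned that the amide nitrogen should lend some electron density to the ring carbon that attacks the allyl end, but that carbon, C8, is meta to the nitrogen, which donates to the ortho and para positions. The forecaster expected this supposed help and the chair arrangement to trim the barrier slightly. The forecaster expected the product to sit above the reactant. The forecaster thought that the new carbonyl and the conjugated amide should keep that gap in check.

To put a figure on the climb, here the level is ωB97M-V/def2-TZVP//B3LYP-D3(BJ)/def2-SVP in the gas phase, energies are told in electronic energy and a barrier is measured from the reactant at its lowest located minimum, save where something else is named. The calculation gives a barrier of 36.0 kcal/mol in electronic energy above the reactant at its lowest located minimum at ωB97M-V/def2-TZVP//B3LYP-D3(BJ)/def2-SVP in the gas phase. The blind forecast of 33.0 kcal/mol for the barrier in electronic energy above the reactant at its lowest located minimum at ωB97M-V/def2-TZVP//B3LYP-D3(BJ)/def2-SVP in the gas phase came out 3.0 kcal/mol too low.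

How far does that figure move as the kind of energy changes? Zero-point energy brings a barrier of 34.5 kcal/mol in electronic energy with zero-point energy above the reactant at its lowest located minimum at ωB97M-V/def2-TZVP//B3LYP-D3(BJ)/def2-SVP in the gas phase. Enthalpy comes next, with a barrier of 34.2 kcal/mol in enthalpy above the reactant at its lowest located minimum at ωB97M-V/def2-TZVP//B3LYP-D3(BJ)/def2-SVP in the gas phase. Free energy then stands at a barrier of 35.9 kcal/mol in free energy (harmonic, 1 M) above the reactant at its lowest located minimum at ωB97M-V/def2-TZVP//B3LYP-D3(BJ)/def2-SVP in the gas phase.

The treatment of low modes after Grimme gives each vibration an entropy between that of a harmonic oscillator and that of a free rotor, closer to the rotor the softer the vibration, while zero-point energy and enthalpy stay harmonic. That treatment gives a barrier of 35.3 kcal/mol in free energy (low modes after Grimme, 1 M) above the reactant at its lowest located minimum at ωB97M-V/def2-TZVP//B3LYP-D3(BJ)/def2-SVP in the gas phase.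

And how far does the figure move with the method, on the same structures? On the geometries optimised at B3LYP-D3(BJ)/def2-SVP, the saddle point's and those of the minima on both sides, the barrier in electronic energy above the reactant at its lowest located minimum in the gas phase comes to 29.4 kcal/mol at B3LYP-D3(BJ)/def2-SVP, 27.5 kcal/mol at B3LYP-D3(BJ)/def2-TZVP, 36.4 kcal/mol at M06-2X/6-311+G(d,p), 37.5 kcal/mol at M06-2X/def2-TZVP and 36.0 kcal/mol at ωB97M-V/def2-TZVP.

Solvent comes last. At B3LYP-D3(BJ)/def2-SVP, in electronic energy, the SMD (solvation model based on density) continuum model of acetonitrile in place of the gas phase moves the barrier, counted from the reactant at its lowest located minimum, by 0.3 kcal/mol: the two values count as about the same.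

Now for where the step leads. The step ends with a 4.4 kcal/mol reaction energy in electronic energy between the minima at the two ends of the path at ωB97M-V/def2-TZVP//B3LYP-D3(BJ)/def2-SVP in the gas phase. The blind forecast of 10.0 kcal/mol for the reaction energy in electronic energy between the reactant and the product, each at its lowest located minimum at ωB97M-V/def2-TZVP//B3LYP-D3(BJ)/def2-SVP in the gas phase came out 4.9 kcal/mol too high.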